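`[Pd+:3](<-[P:1](C(C)C)(C(C)C)C(C)C)([c:4]1cnc(nc1O)-c1cc(n(n1)Cc1c(cccc1)F)-c1nocc1)<-[OH:2][B-:5](O)([c:6]1ccc(cc1)F)O`

The step turns on the bonds at C6, the ring carbon of the fluorophenyl group: `[Pd+:3](<-[P:1](C(C)C)(C(C)C)C(C)C)([c:4]1cnc(nc1O)-c1cc(n(n1)Cc1c(cccc1)F)-c1nocc1)<-[OH:2][B-:5](O)([c:6]1ccc(cc1)F)O>>[Pd:3]([c:6]1ccc(cc1)F)([c:4]1cnc(-c2cc(n(n2)Cc2c(F)cccc2)-c2ccon2)nc1O)(<-[OH:2][B:5](O)O)<-[P:1](C(C)C)(C(C)C)C(C)C`

The bond Pd3-C6 is completed, and C6-B5 is lost. What happens here is a transmetalation from boron to palladium. Pd3 holds the hydroxypyrimidine ring through C4, and that ring carries a pyrazole with a fluorobenzyl group and an isoxazole. O2 links Pd3 to B5, and B5 also holds C6 and hydroxyl groups. The phosphine is triisopropylphosphine, bound through P1. C6 already touches Pd3 at the start, though the drawing shows no bond between the two. Behind the geometries and energies stands the neural network potential OrbMol v2.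

The forecaster took Pd3 for a cationic center, made more electrophilic by the electron-poor ring at C4 and also bearing a strongly donating phosphine and the borate oxygen O2. It read the start as a preorganized ring of palladium, oxygen, boron and carbon, with C6 already opposite P1, and concluded that little reorganization was needed. The negative charge on boron made C6 nucleophilic, it argued, while the fluorine para to C6 seemed to matter little. It therefore judged the barrier modest, mostly the cost of stretching C6-B5 and tilting the aryl ring away from boron. For the saddle point it pictured the forming bond still loose under the strong pull of P1 opposite, with C6-B5 partly broken and boron beginning to flatten. It called the step clearly downhill, as the charge separation between cationic palladium and anionic borate gave way to a true bond from palladium to aryl and neutral boric acid held through O2. The aryl carbon opposite the phosphine and the weak oxygen donor on palladium, it added, limited that gain.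

Only this step of the coupling was computed, starting from the bound boronate. The geometry along the path comes first, beginning with the forming bond. Pd3-C6 runs from 2.31 Å through 2.15 Å in the transition structure to 2.03 Å. The guess of 2.23 Å for the forming bond at the saddle point ended up 0.08 Å too long. The ring of Pd3, O2, B5 and C6 opens at C6-B5. C6-B5 is 1.66 Å at the start and 2.01 Å at the transition state. The forecast of 1.88 Å for the breaking bond at the saddle point ended up 0.13 Å too short. The potential imitates ωB97M-V/def2-TZVPD. The total of the angles between the oxygens at B5 goes from 329° at the start to 342° at the transition state and to 360° at the end. B5-O2 stands at 1.47 Å in the transition structure, against 1.56 Å at the start and 1.40 Å at the end. At the saddle point the four atoms on Pd3 pair off, C6 across from P1 and O2 across from C4. At the saddle point the angle P1-Pd3-C6 is 177°, at the end 178°. The angle C6-Pd3-O2 moves from 70° through 80° in the transition structure to 87°. Pd3-P1 runs from 2.25 Å at the start to 2.31 Å at the saddle and to 2.39 Å at the end. The scale is gas-phase electronic energy, from the starting form, if nothing else is said. The forward path takes a climb of 11.9 kcal/mol in electronic energy to the saddle point. The path started from a single initial conformer. On the barrier in electronic energy the forecaster offered 10.0 kcal/mol, which is 1.9 kcal/mol too low. The free energy profile gives 10.8 kcal/mol as the free energy of activation at 298 K (low modes treated after Grimme). The end faces a barrier of 13.0 kcal/mol in electronic energy for the way back. The end lies 1.1 kcal/mol below the start in electronic energy. In free energy at 298 K the end lies at -2.6 kcal/mol against the start. On the end minus the start in electronic energy the forecaster gave -16.0 kcal/mol, which is 14.9 kcal/mol too low.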